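`C[C:1]1(C)[C:4](=O)[O:3][C@@H:2]1c1ccc(Br)cc1`

Notes to self, reading the drawing before anything else. Two methyl groups sit on C1, a para-bromophenyl group and one hydrogen sit on C2, and a carbonyl oxygen sits on C4, with O3 linking C4 to C2: `C[C:1]1(C)[C:4](=O)[O:3][C@@H:2]1c1ccc(Br)cc1>>C[C:1](C)=[C:4]=O.Brc1ccc([CH:2]=[O:3])cc1`. The step drawn here, read from left to right, is a [2+2] cycloreversion of a beta-lactone to a ketene and a carbonyl compound.

The reactant holds one four-membered ring, the lactone, and one benzene ring, and it has no formal charge anywhere. Walking round the lactone ring: C1 is bonded to C2 and C4, C4 to O3, and O3 to C2. C1 carries no hydrogen; its four bonds go to the two methyl carbons, C2 and C4. C4 carries no hydrogen either; it has single bonds to C1 and O3 and a double bond to its carbonyl oxygen. C2 is the one ring carbon with a hydrogen, and it is the stereocentre of the reactant, drawn with one defined configuration. O3 is the ring oxygen, with single bonds to C2 and C4. The bromine stands on the benzene ring para to C2 and is bonded to none of the four labelled atoms.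

Two bonds break: C1-C2 and O3-C4. These two share no atom, so the ring comes apart into two separate molecules. C1-C4 rises to a double bond: the ketene `C[C:1](C)=[C:4]=O`, with C4 keeping its carbonyl oxygen and C1 its two methyl groups. C2-O3 rises to a double bond: the aldehyde `[O:3]=[CH:2]c1ccc(Br)cc1`, with C2 bearing its hydrogen and the aryl group and no stereocentre left.

Barriers from the reactant at its lowest located minimum, in electronic energy, in the gas phase, on geometries optimised at B3LYP-D3(BJ)/def2-SVP. This step's barrier reads 51.3 kcal/mol at B3LYP-D3(BJ)/def2-SVP and 60.1 kcal/mol at ωB97M-V/def2-TZVP, a move by +8.8 kcal/mol. Among the 161 steps of its class computed alike the median move is +5.4 kcal/mol; between +3.5 kcal/mol and +7.9 kcal/mol lie eight of ten: this step lies over the upper end of that span. What to allow for on a next step of this class computed alike: 2.5 kcal/mol around the barrier at B3LYP-D3(BJ)/def2-SVP with the class's median added, as in eight of ten or more of these steps. On this step itself 51.3 kcal/mol with the median added gives 56.7 kcal/mol, 3.4 kcal/mol from the 60.1 kcal/mol at ωB97M-V/def2-TZVP: outside that allowance.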